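Start with what sits on the reacting atoms in the drawing: `C/[CH:1]=[N+:9](/C)[O-:6].FC(F)(F)OC[C:2]#[CH:7]>>C[C@H:1]1[N:9](C)[O:6][CH:7]=[C:2]1COC(F)(F)F`. On the left, C1 carries a methyl group and one hydrogen and is double-bonded to N9, which has a methyl group of its own and bears O6 with its negative charge. On the alkyne, C7 is the bare end with its hydrogen, while C2 carries a methylene group that links through oxygen to a trifluoromethyl group.

As drawn, from left to right, this step is a 1,3-dipolar cycloaddition of a nitrone to an alkyne.

Two bonds form, C1-C2 and O6-C7, and the product ring has five atoms: C1, C2, C7, O6 and N9. C1-N9 drops to a single bond, and C2-C7 goes from triple to double in the drawing.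

The forecaster reasoned that an alkyne would face a higher barrier than an alkene, because its pi system would be harder to distort. The forecaster judged this nitrone an ordinary dipole without strong activation. The group on C2 should pull mildly on the alkyne and trim the barrier a little. The forecaster reasoned that two pi bonds would be traded for two sigma bonds. It expected a clearly negative reaction energy. The loss of the nitrone's own stabilisation and the new unsaturated ring should take some of that back.

The height of the climb needs a convention, and here unless something else is named, an energy here is an electronic energy at ωB97M-V/def2-TZVP on geometries from B3LYP-D3(BJ)/def2-SVP in the gas phase and a barrier is counted from the separated molecules. The calculation gives a 10.4 kcal/mol barrier above the separated molecules, in electronic energy at ωB97M-V/def2-TZVP//B3LYP-D3(BJ)/def2-SVP in the gas phase. On that height, the blind forecast of 17.0 kcal/mol for the barrier in electronic energy above the separated molecules at ωB97M-V/def2-TZVP//B3LYP-D3(BJ)/def2-SVP in the gas phase was 6.6 kcal/mol too high.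

One saddle point can carry several honest numbers. The first correction to the bare figure leaves an 11.8 kcal/mol barrier above the separated molecules, in electronic energy with zero-point energy at ωB97M-V/def2-TZVP//B3LYP-D3(BJ)/def2-SVP in the gas phase. Next comes an 11.2 kcal/mol barrier above the separated molecules, in enthalpy at ωB97M-V/def2-TZVP//B3LYP-D3(BJ)/def2-SVP in the gas phase. The free-energy figure is a 25.1 kcal/mol barrier above the separated molecules, in free energy (harmonic, 1 atm) at ωB97M-V/def2-TZVP//B3LYP-D3(BJ)/def2-SVP in the gas phase. Changing how the low modes are handled brings a 25.7 kcal/mol barrier above the separated molecules, in free energy (low modes after Grimme, 1 atm) at ωB97M-V/def2-TZVP//B3LYP-D3(BJ)/def2-SVP in the gas phase.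

The standard state of a free energy is the concentration at which each species is counted, and for dissolved species that is a fixed amount per litre. On that footing the harmonic treatment has a 23.2 kcal/mol barrier above the separated molecules, in free energy (harmonic, 1 M) at ωB97M-V/def2-TZVP//B3LYP-D3(BJ)/def2-SVP in the gas phase. The low-mode treatment stands at a 23.8 kcal/mol barrier above the separated molecules, in free energy (low modes after Grimme, 1 M) at ωB97M-V/def2-TZVP//B3LYP-D3(BJ)/def2-SVP in the gas phase.

The geometries can also stay put while the method changes. Level after level on the same structures (the saddle point and the minima on both sides, from B3LYP-D3(BJ)/def2-SVP), the barrier in electronic energy above the separated molecules in the gas phase reads 4.9 kcal/mol at B3LYP-D3(BJ)/def2-SVP, 12.6 kcal/mol at B3LYP/6-31G(d), 11.1 kcal/mol at B3LYP-D3(BJ)/def2-TZVP, 3.7 kcal/mol at PBE0-D3(BJ)/def2-SVP and 10.4 kcal/mol at ωB97M-V/def2-TZVP. Take the first alternative: set against B3LYP-D3(BJ)/def2-SVP, B3LYP/6-31G(d)//B3LYP-D3(BJ)/def2-SVP raises the barrier, counted from the separated molecules, by 7.7 kcal/mol; both barriers are in electronic energy in the gas phase. Next, set against B3LYP-D3(BJ)/def2-SVP, B3LYP-D3(BJ)/def2-TZVP//B3LYP-D3(BJ)/def2-SVP raises the barrier, counted from the separated molecules, by 6.2 kcal/mol; both barriers are in electronic energy in the gas phase. Last, set against B3LYP-D3(BJ)/def2-SVP, PBE0-D3(BJ)/def2-SVP//B3LYP-D3(BJ)/def2-SVP lowers the barrier, counted from the separated molecules, by 1.2 kcal/mol; both barriers are in electronic energy in the gas phase.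

The step ends with a reaction energy of -52.2 kcal/mol between the separate, relaxed molecules of the two sides, in electronic energy at ωB97M-V/def2-TZVP//B3LYP-D3(BJ)/def2-SVP in the gas phase. The blind forecast of -42.0 kcal/mol for the reaction energy in electronic energy between the separate, relaxed molecules of the two sides at ωB97M-V/def2-TZVP//B3LYP-D3(BJ)/def2-SVP in the gas phase was 10.2 kcal/mol too high. The path itself has a reaction energy of -45.1 kcal/mol between the minima at the two ends of the path, in electronic energy at ωB97M-V/def2-TZVP//B3LYP-D3(BJ)/def2-SVP in the gas phase. The path also shows a reaction energy of -43.3 kcal/mol between the minima at the two ends of the path, in electronic energy at B3LYP-D3(BJ)/def2-SVP in the gas phase.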